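The ring of `COc1ccccc1[C:4]1=[C:6](C(F)(F)F)[CH2:2][N:1]=[N:3][CH2:9]1` has six members, four carbons and two nitrogens, and both of its substituents stand on the double bond between C4 and C6. C4 carries a phenyl ring with a methoxy group at the position next to the link to C4, and C6 carries the trifluoromethyl group. The two remaining ring carbons, C2 and C9, are methylene groups. Each is bonded to one nitrogen of the double bond between N1 and N3: C2 to N1 and C9 to N3. C2 therefore stands next to the carbon with the trifluoromethyl group, and C9 stands next to the carbon with the aryl group. The ring has no symmetry, and its two carbon-nitrogen single bonds have different neighbours.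

The step is drawn as `COc1ccccc1[C:4]1=[C:6](C(F)(F)F)[CH2:2][N:1]=[N:3][CH2:9]1>>COc1ccccc1[C:4]([C:6](C(F)(F)F)=[CH2:2])=[CH2:9].[N:1]#[N:3]`. Setting the two sides against each other, C2-N1 and C9-N3 break, so the ring opens at both methylene carbons and the two nitrogens leave as the single molecule `[N:1]#[N:3]`. C2-C6 rises to a double bond, C4-C9 rises to a double bond, and C6-C4 drops to a single bond. N3-N1 becomes a triple bond. Every one of the six ring bonds thus changes in this step. The other fragment is the diene `[CH2:9]=[C:4]([C:6](=[CH2:2])C(F)(F)F)c1ccccc1OC`, a chain of four carbons running C9, C4, C6, C2, with a methylene group at each end. The aryl group stays on C4 and the trifluoromethyl group stays on C6, so both substituents end up on the inner carbons of that chain. Neither group is attached through a bond that breaks, and each stands one bond away from a methylene carbon that loses its nitrogen.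

No structure was relaxed in a solvent: each number there rests on single points at the gas-phase geometries and is set against the gas phase; energies are electronic, at B3LYP-D3(BJ)/def2-SVP, the barrier counted from the minimum at the reactant end of the path; 0.5 kcal/mol or less counts as about the same. For this loss of nitrogen from `COc1ccccc1[C:4]1=[C:6](C(F)(F)F)[CH2:2][N:1]=[N:3][CH2:9]1`, the calculation finds a barrier of 10.9 kcal/mol in the gas phase. In the conductor-like model acetonitrile raises the barrier by 1.8 kcal/mol and toluene raises it by 1.0 kcal/mol. In SMD acetonitrile raises the barrier by 2.5 kcal/mol and toluene raises it by 1.4 kcal/mol. The two continuum models part most for acetonitrile: SMD gives a barrier 0.7 kcal/mol higher than the conductor-like model. The charges are IAO charges. The labelled atoms are the ring atoms of `COc1ccccc1[C:4]1=[C:6](C(F)(F)F)[CH2:2][N:1]=[N:3][CH2:9]1` as drawn, namely the methylene carbons C2 and C9, the substituted carbons C4 and C6 and the nitrogens N1 and N3, and at them C2-N1 and C9-N3 break, C2-C6 and C4-C9 rise to double bonds, C6-C4 drops to a single bond and N3-N1 becomes a triple bond. The labelled atoms bear about as much charge, whatever its sign, at the transition state as at the reactant end of the path. Take 100 steps computed alike whose labelled atoms bear about as much charge, signs aside, at the transition state: acetonitrile in the conductor-like model lowers the barrier in 46 of them, leaves it about the same in 36 and raises it in 18; this step is among the 18 with the higher barrier; in SMD acetonitrile raises this step's barrier.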